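The question: how high is the barrier of `Br[c:6]1[cH:8][cH:1]o[cH:3]1.FC[CH:5]=[O:7]>>FC[C@H:5]1[C@H:1]2O[C@H:3]([C:6](Br)=[CH:8]2)[O:7]1`, and what does its number depend on?

In `Br[c:6]1[cH:8][cH:1]o[cH:3]1` the bromine stands on C6, which is bonded to the reacting carbon C3 and to C8, while the reacting carbon C1 carries a hydrogen and is bonded to C8. C1 and C3 are joined through the ring oxygen. In `FC[CH:5]=[O:7]` the carbonyl carbon C5 carries a hydrogen and a fluoromethyl group, and O7 is the carbonyl oxygen. The step drawn here, read from left to right, is a hetero-Diels-Alder reaction of a diene with a heterodienophile. Two bonds form, C1-C5 and C3-O7; C5-O7 drops to a single bond and C8-C6 rises to a double bond. C1 and C3 stay joined through the ring oxygen in `FC[C@@H]1O[C@@H]2O[C@H]1C=C2Br`. At the transition state the reacting atoms form a ring of six atoms, and the path is exo.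

The forecaster reasoned that linking C1 and C3 should cost the ring its special stabilisation. It argued that a carbon-oxygen double bond should give a smaller net gain than an alkene partner. The forecaster concluded that the reaction should be close to thermoneutral and slightly on the downhill side. The forecaster argued that the fluoromethyl group should make C5 a better electrophile, which should help C1-C5 form. The bromine on C6 was thought to change little.

For the numbers, the level is ωB97M-V/def2-TZVP//B3LYP-D3(BJ)/def2-SVP in the gas phase, the energies are given in electronic energy and a barrier is counted from the separated molecules, unless something else is named. The calculation gives a 21.4 kcal/mol barrier above the separated molecules, in electronic energy at ωB97M-V/def2-TZVP//B3LYP-D3(BJ)/def2-SVP in the gas phase. Concerning the barrier, the blind forecast of 26.0 kcal/mol for the barrier in electronic energy above the separated molecules at ωB97M-V/def2-TZVP//B3LYP-D3(BJ)/def2-SVP in the gas phase came out 4.6 kcal/mol too high.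

A second starting point is the complex that the two partners form, and from there the path has a 25.4 kcal/mol barrier above the complex of the two partners, in electronic energy at ωB97M-V/def2-TZVP//B3LYP-D3(BJ)/def2-SVP in the gas phase. The distance between the two zeros can also be asked of the level at which the geometries were optimised. Counted from the complex of the two partners the barrier in electronic energy at B3LYP-D3(BJ)/def2-SVP in the gas phase is 6.3 kcal/mol higher than counted from the separated molecules. Keep basis-set superposition in mind: with a double-zeta basis, partners that sit close use each other's basis functions, so the complex and the saddle point both come out a few kcal/mol too low relative to the separated molecules.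

Next comes the level of theory, with the geometries kept. Side by side, the barrier in electronic energy above the separated molecules in the gas phase, always with the saddle point and the minima on both sides as optimised at B3LYP-D3(BJ)/def2-SVP, comes to 19.1 kcal/mol at B3LYP-D3(BJ)/def2-SVP, 22.8 kcal/mol at B3LYP-D3(BJ)/def2-TZVP, 18.2 kcal/mol at PBE0-D3(BJ)/def2-TZVP, 24.4 kcal/mol at ωB97X-D/def2-TZVP and 21.4 kcal/mol at ωB97M-V/def2-TZVP. Set against the geometry's own level, in electronic energy in the gas phase, the change from B3LYP-D3(BJ)/def2-SVP to B3LYP-D3(BJ)/def2-TZVP//B3LYP-D3(BJ)/def2-SVP raises the barrier, counted from the separated molecules, by 3.7 kcal/mol. For the second functional in this comparison, in electronic energy in the gas phase, the change from B3LYP-D3(BJ)/def2-SVP to PBE0-D3(BJ)/def2-TZVP//B3LYP-D3(BJ)/def2-SVP moves the barrier, counted from the separated molecules, by 0.9 kcal/mol: the two values count as about the same. In the third comparison, in electronic energy in the gas phase, the change from B3LYP-D3(BJ)/def2-SVP to ωB97X-D/def2-TZVP//B3LYP-D3(BJ)/def2-SVP raises the barrier, counted from the separated molecules, by 5.3 kcal/mol.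

Continuum solvent comes at the end of the list. With the first solvent, the barrier, counted from the separated molecules, moves by 0.7 kcal/mol on the way from the gas phase into a conductor-like polarizable continuum model of acetonitrile, at B3LYP-D3(BJ)/def2-SVP, in electronic energy: the two values count as about the same; the barrier, counted from the separated molecules, moves by 0.3 kcal/mol on the way from the gas phase into the SMD (solvation model based on density) continuum model of acetonitrile, at B3LYP-D3(BJ)/def2-SVP, in electronic energy: the two values count as about the same. With the second, the barrier, counted from the separated molecules, moves by 0.4 kcal/mol on the way from the gas phase into a conductor-like polarizable continuum model of toluene, at B3LYP-D3(BJ)/def2-SVP, in electronic energy: the two values count as about the same; the barrier, counted from the separated molecules, moves by 0.1 kcal/mol on the way from the gas phase into the SMD (solvation model based on density) continuum model of toluene, at B3LYP-D3(BJ)/def2-SVP, in electronic energy: the two values count as about the same.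

Where does the step lead? The two sides differ by a reaction energy that comes to -3.6 kcal/mol between the separate, relaxed molecules of the two sides, in electronic energy at ωB97M-V/def2-TZVP//B3LYP-D3(BJ)/def2-SVP in the gas phase. The blind forecast of -5.0 kcal/mol for the reaction energy in electronic energy between the separate, relaxed molecules of the two sides at ωB97M-V/def2-TZVP//B3LYP-D3(BJ)/def2-SVP in the gas phase came out 1.4 kcal/mol too low, which counts as a hit. The path itself has a reaction energy that comes to 0.4 kcal/mol between the minima at the two ends of the path, in electronic energy at ωB97M-V/def2-TZVP//B3LYP-D3(BJ)/def2-SVP in the gas phase. The geometry's own level has a reaction energy that comes to 6.0 kcal/mol between the minima at the two ends of the path, in electronic energy at B3LYP-D3(BJ)/def2-SVP in the gas phase.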